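First reaction: `[H]/N=C(\O[CH:5]=O)[CH:12]=[O:2]>>[H]/N=C1\O[C:5](=O)[O:2][CH2:12]1`. Second reaction: `CC(O)(C[CH:10]=[O:1])[C:3](=O)[CH3:6]>>CC1(O)C[CH:10]([CH3:6])[O:1][C:3]1=O`.

Start with what goes into the first reaction. The molecule is built on an imine carbon. That carbon carries a double bond to a nitrogen with a hydrogen on it, an aldehyde group made of C12 and O2, and an oxygen leading on to the formyl carbon C5, which bears H5 and its own doubly bonded oxygen. That oxygen link and C5 make up a formate ester. Hydrogens sit on the imine nitrogen, on C12 and, as H5, on C5.

Now compare the two ends of the arrow. H5 has left C5 and stands on C12. O2 has gone the other way, from a carbonyl oxygen on C12 to an oxygen bridging C12 and C5. Four bond changes to write down: C12-H5 forms, C5-O2 forms, C5-H5 breaks, and C12-O2 drops to a single bond. At the transition state the reacting atoms form a ring of four atoms: C5, H5, C12 and O2. The imine group comes through as drawn, and so does the doubly bonded oxygen on C5.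

At the end there is a ring of five atoms that was absent at the start: the imine carbon, the ester oxygen, C5, O2 and C12. C5 now carries three oxygens, and the ring is a cyclic carbonate. C12 has become a methylene group. The imine now stands outside the ring, on a ring carbon. The aldehyde and the formate ester are both gone.

The level is ωB97M-V/def2-TZVP on geometries from B3LYP-D3(BJ)/def2-SVP in the gas phase throughout; each barrier is counted from the minimum at the reactant end of the path. Temperature 298.15 K; zero-point and thermal terms from a frequency calculation at B3LYP-D3(BJ)/def2-SVP. For the first reaction, in kcal/mol: 74.6 in electronic energy, 71.6 with zero-point energy, 70.9 as an enthalpy, 72.6 as a free energy (harmonic, 1 atm), 72.5 as a free energy (low modes after Grimme, 1 M).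

Back to the drawings for the second reaction. Its molecule has a central carbon bearing a methyl group, a hydroxyl group, a methylene that leads to an aldehyde group made of C10 and O1, and an acetyl group made of the ketone carbon C3 and the methyl carbon C6. Hydrogens sit on the two methyl groups, on the methylene, on C10 and on the hydroxyl oxygen.

Across the arrow, C6 moves as a whole methyl group from C3 to C10. The list: C10-C6 forms, C3-O1 forms, C6-C3 breaks, and C10-O1 drops to a single bond. Here the reacting atoms at the transition state form a ring of four atoms: C10, C6, C3 and O1. The doubly bonded oxygen on C3 stays where it is, and the central carbon keeps its hydroxyl and methyl groups.

The end of the arrow shows a ring of five atoms: the central carbon, the methylene, C10, O1 and C3. The ketone carbon has become a lactone carbonyl carbon, and C10 is a ring carbon with a methyl group and a hydrogen on it. The aldehyde and the ketone are gone. The hydroxyl group now sits on a ring carbon next to the lactone carbonyl.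

From electronic energy to free energy, the second reaction's barrier in kcal/mol reads 73.9 (electronic energy), 73.0 (zero-point energy added), 72.2 (enthalpy), 74.6 (free energy, harmonic, 1 atm), 74.1 (free energy, low modes after Grimme, 1 M). Moving the standard state from 1 atm to 1 M leaves both free-energy barriers as they are: in each reaction one species goes in and one saddle point comes out. Apart from the standard state, the last step moves the first reaction's barrier by about -0.2 and the second's by about -0.4 kcal/mol: the low modes' treatment after Grimme.

Now the two drawings next to each other. Both start with an aldehyde group and a second carbonyl group, and in both the two carbonyl carbons stand two atoms apart: an imine carbon and an oxygen in the first reaction, a methylene and the central carbon in the second. In both the aldehyde oxygen ends up as a ring oxygen, bonded to the second carbonyl carbon, and a group travels the opposite way onto the aldehyde carbon. The travelling group is a hydrogen in the first reaction and a methyl group in the second. The carbon it leaves is a formate carbon in the first reaction and a ketone carbon in the second. The ring is a carbonate in the first reaction and a lactone in the second. The imine belongs to the first drawing, the hydroxyl group to the second. Side by side, in the first reaction a hydrogen is among the atoms whose bonds form or break, in the second reaction none is; both start from one molecule and end as one; the two are paired because their electronic barriers lie within 5.0 kcal/mol, their heavy atoms within three, they share no molecule and are not of one class. The two barriers, within 1.0 kcal/mol of each other in electronic energy, lie 1.6 kcal/mol apart in free energy (low modes after Grimme, 1 M), the second reaction's the higher. Step by step, the first reaction's barrier less the second's changes by -2.1 with zero-point energy, by +0.1 on the way to enthalpy, by -0.7 on the way to free energy and by +0.4 kcal/mol in the last step: together -2.3 kcal/mol, from +0.7 kcal/mol in electronic energy to -1.6 kcal/mol in free energy (low modes after Grimme, 1 M); a plus raises the first reaction's barrier against the second's. Of the four steps zero-point energy moves the gap most; among pairs of this kind (a hydrogen at the changing bonds in one reaction alone; both from one molecule to one) chosen as this one is, computed alike, in which one step leads at all, it is that step in 74 of every 100. With zero-point energy the first reaction's barrier changes by -3.0 and the second reaction's by -0.9 kcal/mol: the lower step is the first reaction's.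

C5-H5 sits at the outer end of the formate ester in the drawn reactant, on the carbon that the ester oxygen ties to the imine carbon. Counted off the drawings, the first reaction has three bonds to hydrogen at its start and the second ten. Above 2,500 cm-1 the first reaction has three modes in the reactant and two at the saddle point, the second ten and ten; in both the first count equals the number of bonds to hydrogen atoms; C5-H5, the one bond to hydrogen that breaks in the first reaction, stands beside one such mode that is missing at its saddle point; the second reaction has no bond to hydrogen that breaks and keeps every such mode. Of the two zero-point steps the modes above 2,500 cm-1 give -4.2 in the first reaction and +0.4 kcal/mol in the second, the lower in the first reaction; all other modes together give +1.2 in the first and -1.3 kcal/mol in the second. The zero-point step is the lower where a hydrogen is among the atoms whose bonds form or break, as in 79 of 100 pairs of this kind; here every pair of the kind is counted, whichever step leads, and only the two zero-point steps are compared. In the first reaction one stretch of a bond to hydrogen, a mode above 2,500 cm-1, is there in the reactant and not at the saddle point: that of the bond that breaks; its zero-point energy comes off the barrier; of the gap of 4.6 kcal/mol that the modes above 2,500 cm-1 put between the two zero-point steps, all other modes together close 2.5 kcal/mol again.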